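`Clc1ccccc1[C:9]#[N+:4][O-:6].C[C:2]#[CH:7]>>C[c:2]1[o:6][n:4][c:9](-c2ccccc2Cl)[cH:7]1`

`Clc1ccccc1[C:9]#[N+:4][O-:6].FC(F)(F)[C:2]#[CH:7]>>FC(F)(F)[c:2]1[o:6][n:4][c:9](-c2ccccc2Cl)[cH:7]1`

Each of the two reactions drawn here, read from left to right, is a 1,3-dipolar cycloaddition of a nitrile oxide to an alkyne.

The single change between the two structures is the group on C2 of the alkyne: the methyl member has a methyl group there, and the trifluoromethyl member has a trifluoromethyl group. Both members start from the same nitrile oxide. Its carbon C9 carries a benzene ring, with a chlorine on the ring carbon next to the point of attachment. C9 is triple-bonded to N4, which bears the formal plus charge, and N4 is bonded to O6, which bears the formal minus charge. The other molecule in each member is a terminal alkyne, with C7 and C2 joined by the triple bond. C7 carries a hydrogen and C2 carries the changed group. In both members two new bonds form, C9-C7 and O6-C2, and no drawn bond breaks. These new bonds close a ring of five atoms: C2, O6, N4, C9 and C7. The changed group stands directly on C2, and C2 is one of the two atoms of the new bond O6-C2. Each product is a neutral isoxazole, with the chlorophenyl group on C9 and a hydrogen on C7. The product of the methyl member has a methyl group on C2, and the product of the trifluoromethyl member has a trifluoromethyl group on C2.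

No lower barrier is named where the two lie within 1.0 kcal/mol; a barrier means, for both members, the height above the separated molecules; the energies at both levels rest on the geometries optimised at B3LYP-D3(BJ)/def2-SVP; electronic energy and the gas phase apply to every barrier here.

For the methyl member the barrier at B3LYP-D3(BJ)/def2-SVP is 11.1 kcal/mol, for the trifluoromethyl member it is 9.4 kcal/mol: the trifluoromethyl member has the lower barrier, by 1.7 kcal/mol.

The methyl member's barrier stands at 13.3 kcal/mol and the trifluoromethyl member's at 12.0 kcal/mol at B3LYP-D3(BJ)/def2-TZVP; the trifluoromethyl member's is the lower by 1.3 kcal/mol.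

Between B3LYP-D3(BJ)/def2-SVP and B3LYP-D3(BJ)/def2-TZVP the two barriers move by +2.2 kcal/mol (the methyl member) and +2.6 kcal/mol (the trifluoromethyl member); the gap between the two, counted as the trifluoromethyl member's barrier less the methyl member's, changes from -1.7 kcal/mol to -1.3 kcal/mol, by 0.4 kcal/mol.

For the 244 pairs counted in this class, which 171 reactions make up, a single barrier moves by a median of 2.5 kcal/mol, the gap of a pair by a median of 0.3 kcal/mol, signs left aside; eight of ten gaps stay within 0.8 kcal/mol; of the 130 pairs whose gap is called at B3LYP-D3(BJ)/def2-SVP, the order at B3LYP-D3(BJ)/def2-TZVP is the same in 112, the reverse in none and too close to call in 18; this pair is one of those counted.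

Where a further pair of the class comes in, carry the gap over from B3LYP-D3(BJ)/def2-SVP to B3LYP-D3(BJ)/def2-TZVP unchanged and allow 0.8 kcal/mol, which covers eight cases of ten; against a gap's 0.3 kcal/mol, a barrier's own median move is 2.5 kcal/mol: twice as much or more; these numbers are on the change of level alone, not on how true either level is.

With 0.4 kcal/mol, the move of this pair's gap lies within the allowance of 0.8 kcal/mol; the order of the two holds, with the trifluoromethyl member the lower at B3LYP-D3(BJ)/def2-SVP as at B3LYP-D3(BJ)/def2-TZVP.

How often such an estimate holds was counted on some computed cases of the class; for further cases it may hold less often.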